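In `c1coc([N+:6]([CH-:7][CH:4]=[CH2:1])=[CH2:9])c1>>c1coc([N:6]2[CH:7]=[CH:4][CH2:1][CH2:9]2)c1` one bond has to form, C9-C1, and no bond breaks. Around it the drawing rearranges: N6-C9 drops to a single bond, C4-C1 drops to a single bond, and C7-C4 rises to a double bond.

As drawn, from left to right, this step is a 1,5-electrocyclisation of a C-vinyl azomethine ylide.

What stands on the reacting atoms? The furan ring is attached to N6 through the ring carbon next to its oxygen, and none of its bonds changes in the drawing. C9 and C1 are both methylene ends, C9 on N6 and C1 on C4. The product carries a five-membered ring with one nitrogen, and the furan ring stays attached to that nitrogen.

How close do the two methylene ends come at the saddle point? The calculation finds C9-C1 at 2.51 Å at the transition state, and the new bond ends with C9-C1 at 1.55 Å at the product end of the path.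

Bond orders are Wiberg bond orders in the IAO basis and charges are IAO charges, at B3LYP-D3(BJ)/def2-SVP. How much of the new bond exists at that point, and what has become of the three bonds around it? The new bond has a C9-C1 bond order of 0.43 at the transition state. C9-C1 has covered 29% of the way to its product bond order. Around it the optimised structure has an N6-C9 bond order of 1.23, a C4-C1 bond order of 1.47 and a C7-C4 bond order of 1.49.

What charge do the two methylene ends carry on the way there? One end starts as C9 with a charge of -0.34 e at the reactant end of the path and appears as C9 with a charge of -0.29 e at the transition state. The other end starts as C1 with a charge of -0.35 e at the reactant end of the path and appears as C1 with a charge of -0.32 e at the transition state.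

Where does this place the saddle point between reactant and product, and does anything else happen along the path? The saddle point is early, and the path has a single stage.

How high is the climb to this point? The level is ωB97M-V/def2-TZVP//B3LYP-D3(BJ)/def2-SVP in the gas phase and the energies are given in electronic energy, unless something else is named; a barrier is counted from the reactant at its lowest located minimum. The calculation gives a barrier of 5.6 kcal/mol in electronic energy above the reactant at its lowest located minimum at ωB97M-V/def2-TZVP//B3LYP-D3(BJ)/def2-SVP in the gas phase.

Does a continuum medium move that climb? Going from the gas phase to the SMD (solvation model based on density) continuum model of acetonitrile at B3LYP-D3(BJ)/def2-SVP, in electronic energy, moves the barrier, counted from the reactant at its lowest located minimum, by 0.5 kcal/mol, which counts as about the same.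

And where does the step end? It closes with a -52.3 kcal/mol reaction energy in electronic energy between the separate, relaxed molecules of the two sides at ωB97M-V/def2-TZVP//B3LYP-D3(BJ)/def2-SVP in the gas phase.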